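What does this step do, and how high is its barrier?

Start with what sits at the reacting atoms, as the drawing has it: `[CH:4]#[N+:2][CH2-:9].CC(=O)OCC[C:8]#[CH:6]>>CC(=O)OCC[C:8]1=[CH:6][CH:4]=[N:2][CH2:9]1`. The step drawn here, read from left to right, is a 1,3-dipolar cycloaddition of a nitrile ylide to an alkyne.

The first molecule is the nitrile ylide, a chain of three heavy atoms. At one end stands C4, which bears one hydrogen and a triple bond to N2. N2 carries the positive formal charge and is joined by a single bond to C9, a methylene end with the negative formal charge. The second molecule is a terminal alkyne. Its end carbon, C6, bears one hydrogen. C8 bears the side chain: two methylene units leading to the oxygen of an acetate ester.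

Two bonds form. C4-C6 joins the end carbon of the alkyne to the hydrogen-bearing carbon of the ylide, and C9-C8 joins the methylene end to the carbon with the side chain. C6-C8, a triple bond in the alkyne, is drawn as a double bond in the product, and the triple bond between C4 and N2 is drawn as a double bond too. The product is a neutral five-membered ring of C8, C6, C4, N2 and C9, in which C9 is a ring methylene between N2 and C8.

B3LYP-D3(BJ)/def2-SVP for energies, geometries and harmonic frequencies alike, ideal gases at 298.15 K and 1 atm each; in this class two molecules meet at the saddle point, and barriers count from the separated molecules. A free energy of activation holds more than the electronic barrier: the changes in zero-point energy and thermal enthalpy, and the entropy change times minus the temperature. This step's barrier: 7.1 kcal/mol in electronic energy, 19.1 kcal/mol in free energy; the correction is +12.0 kcal/mol. At the saddle point the two partners travel and tumble as one body; the free motion that is lost shows in the entropy term, +11.4 kcal/mol by itself. 167 of this class's steps give a median correction of +12.6 kcal/mol; their middle four fifths span +11.6 kcal/mol to +13.7 kcal/mol; the step told here lies inside that range. To estimate a further step of this class, add 12.6 kcal/mol to its electronic barrier and expect to be within 1.1 kcal/mol, as for at least four in five counted steps. Tried on this step: 7.1 kcal/mol and 12.6 kcal/mol add up to 19.7 kcal/mol; the calculation gives 19.1 kcal/mol: 0.6 kcal/mol off, inside the margin.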